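`Brc1ccc([C:9]([CH:1]=[C:4]=[O:3])=[O:8])cc1.C[C:5]#[CH:2]>>C[c:5]1[c:4](=[O:3])[cH:1][c:9](-c2ccc(Br)cc2)[o:8][cH:2]1`

`Fc1c(F)c(F)c([C:9]([CH:1]=[C:4]=[O:3])=[O:8])c(F)c1F.C[C:5]#[CH:2]>>C[c:5]1[c:4](=[O:3])[cH:1][c:9](-c2c(F)c(F)c(F)c(F)c2F)[o:8][cH:2]1`

The two reactions drawn here belong to one class: read from left to right, each is a [4+2] cycloaddition of an alpha-oxoketene with an alkyne to a 4H-pyran-4-one.

The 4-bromophenyl member and the pentafluorophenyl member share their alkyne and their reacting atoms. The alkyne is propyne: C2 is its terminal carbon and bears a hydrogen, and C5 bears the methyl group. The other partner in each member is an alpha-oxoketene. Its ketene unit runs from C1 through C4 to O3, and C1 is bonded to C9, the ketone carbon, whose oxygen is O8. Two bonds form, O8-C2 and C4-C5, and no bond breaks as drawn. C9-C1 rises to a double bond, O8-C9 drops to a single bond, C1-C4 drops to a single bond, and the triple bond C2-C5 becomes a double bond.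

The one group that is changed is the aryl ring on C9. In the 4-bromophenyl member, it carries a bromine para to C9. In the pentafluorophenyl member, all five remaining positions of that ring carry fluorine. C9 gains no new neighbour; it stands next to O8, one end of the new bond O8-C2. Each product is a pyranone, a six-membered ring with one ring oxygen. In it, O8 is the ring oxygen, C4 carries the carbonyl oxygen O3, C5 keeps the methyl group, and C9 keeps the aryl group outside the ring.

Each structure is the one optimised at B3LYP-D3(BJ)/def2-SVP, whatever the level of its energy; the kind of energy and the medium stay the same throughout: electronic energy, in the gas phase; a gap is called only where it is larger than 1.0 kcal/mol; both members' barriers are counted from the separated molecules.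

At M06-2X/def2-TZVP, the 4-bromophenyl member has a barrier of 25.4 kcal/mol and the pentafluorophenyl member one of 24.4 kcal/mol: 1.0 kcal/mol apart, and so too close to call.

At ωB97M-V/def2-TZVP the calculation gives 24.5 kcal/mol for the 4-bromophenyl member and 23.4 kcal/mol for the pentafluorophenyl member, a gap of 1.1 kcal/mol with the pentafluorophenyl member as the lower.

Between M06-2X/def2-TZVP and ωB97M-V/def2-TZVP the two barriers move by -0.9 kcal/mol (the 4-bromophenyl member) and -1.0 kcal/mol (the pentafluorophenyl member): the gap (the pentafluorophenyl member's barrier less the 4-bromophenyl member's) goes from -1.0 kcal/mol to -1.1 kcal/mol and so moves by 0.1 kcal/mol.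

Across 333 counted pairs of 229 reactions in this class, the same change of level moves a barrier by 0.9 kcal/mol in the median and a pair's gap by 0.3 kcal/mol, sizes without sign; eight of ten gaps move by 0.5 kcal/mol or less; among the 231 pairs with a called gap at M06-2X/def2-TZVP the order is the same at ωB97M-V/def2-TZVP for 212, the other way round for none and too close to call for 19; this pair is among those counted.

Where a further pair of the class comes in, the estimate of the gap at ωB97M-V/def2-TZVP is the gap at M06-2X/def2-TZVP, to within 0.5 kcal/mol in eight cases of ten; a single barrier is another matter: its median move, 0.9 kcal/mol, is at least twice the gap's, 0.3 kcal/mol; these numbers leave aside how near either level comes to the truth.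

Worked on this pair: a move of 0.1 kcal/mol, within the 0.5 kcal/mol that eight of ten keep; the order of the two is too close to call at M06-2X/def2-TZVP and called at ωB97M-V/def2-TZVP, with the pentafluorophenyl member the lower.

How often such an estimate holds was counted on some computed cases of the class; for further cases it may hold less often.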